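For the reaction `[BH3-:6][NH3+:9].c1ccc(/[N:3]=[CH:7]/C2CC2)cc1>>[BH2:6][NH2:9].c1ccc([NH:3][CH2:7]C2CC2)cc1`, which bonds change, and what margin belongs on the barrier of a further reaction of this class?

The imine `[CH:7](=[N:3]\c1ccccc1)/C1CC1` has its reacting atoms N3 and C7 joined by a double bond: N3 carries a phenyl group, and C7 carries a cyclopropyl group and one hydrogen. In the amine borane `[BH3-:6][NH3+:9]`, B6 and N9 are joined by a single bond. B6 carries three hydrogens, H6 among them, and N9 carries three hydrogens, H9 among them. As drawn, B6 bears a formal negative charge and N9 a formal positive one, while the imine is drawn neutral.

As drawn, from left to right, this step is a transfer of two hydrogens from an amine borane to an imine.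

On the nitrogen side of the amine borane, H9-N9 breaks and H9-N3 forms. On the boron side, B6-H6 breaks and H6-C7 forms. Two bonds therefore form and two break, and C7-N3 drops to a single bond. The two atoms that give up a hydrogen, B6 and N9, are bonded to each other, and the two atoms that take one up, N3 and C7, are bonded to each other as well. Every bond of the phenyl group and of the cyclopropyl group stays as drawn, and so do the bonds that tie these groups to N3 and C7.

New in the amine `c1ccc([NH:3][CH2:7]C2CC2)cc1` are the bonds to H9 and H6: N3 now bears the former H9, and C7 now bears two hydrogens, the former H6 being one of them. In `[BH2:6][NH2:9]`, B6 and N9 each bear two hydrogens and are drawn neutral.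

In this class two molecules meet at the saddle point; level, geometries and harmonic frequencies: B3LYP-D3(BJ)/def2-SVP, gas phase; both barriers count from the separated molecules. Added here is the change in zero-point energy, the energy that a molecule's vibrations keep even at absolute zero. This reaction's barrier: 3.5 kcal/mol in electronic energy, 2.2 kcal/mol with zero-point energy; the correction is -1.3 kcal/mol. In the 49 reactions counted for this class the median correction is -1.3 kcal/mol, four in five from -1.9 kcal/mol to -0.8 kcal/mol. A margin of 0.6 kcal/mol around the electronic barrier less 1.3 kcal/mol took in at least four in five of these reactions: keep it for a further reaction. Here: 2.2 kcal/mol with the median correction, 2.2 kcal/mol by the calculation: 0.0 kcal/mol apart, inside the margin. B3LYP-D3(BJ)/def2-SVP puts this step's electronic barrier too low: on the same geometries ωB97M-V/def2-TZVP gives 11.2 kcal/mol.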